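Notes to self on the amine-to-formamide double hydrogen transfer. The forecaster pictured two hydrogens moving through one cyclic arrangement of the reacting atoms. It reasoned that the hydrogen on the carbon next to nitrogen would travel hydride-like to the carbonyl carbon, while the amine hydrogen would go proton-like to the carbonyl oxygen.

Names before anything else: partner A is `C=C(C)[CH:1](C)[NH2:5]`, which bears C1, H5, N5 and H1, and partner B is `N[CH:9]=[O:7]`, which bears O7 and C9. The whole labelled step is `N[CH:9]=[O:7].C=C(C)[CH:1](C)[NH2:5]>>N[CH2:9][OH:7].[H]/[N:5]=[C:1](\C)C(=C)C`. Reading the drawing only: H1-C1 breaks and H5-N5 breaks, C9-H1 forms and O7-H5 forms. C1 carries a methyl group and an isopropenyl group. C9 carries an amino group. The six reacting atoms make up the ring at the saddle point.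

How the forecaster got to its barrier. The forecaster thought that the new double bond at C1 would be conjugated with the alkene, which should help the donor side. The forecaster argued that the amino group would stabilise the carbonyl group, so C9 should be a reluctant acceptor of H1. It reasoned that giving up this stabilisation would be costly and that the step should therefore run uphill. The forecaster assumed that moving two hydrogens with no catalyst would be demanding.

How it got to the geometry. The forecaster inferred that an uphill step should have a late transition state. It expected the new bond to C9 to be the shorter of the two bonds to H1, and it expected the old bond to C1 to be stretched.

Now the calculation, geometry to begin with. The optimised saddle point has C9-H1 measuring 1.25 Å at the transition state, against C9-H1 measuring 1.12 Å at the product end of the path. On that length, the blind forecast of 1.38 Å for C9-H1 at the transition state came out 0.13 Å too long, which counts as a hit. The bond that H1 leaves starts with H1-C1 measuring 1.11 Å at the reactant end of the path, and the saddle point shows H1-C1 measuring 1.57 Å at the transition state. The forecast of 1.42 Å for H1-C1 came out 0.15 Å too short, which counts as a hit. For the other hydrogen I note H5-N5 measuring 1.19 Å and O7-H5 measuring 1.31 Å.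

Next question: how far has each bond come? A convention for this part: bond orders are Wiberg bond orders in the IAO basis and charges are IAO charges, at B3LYP-D3(BJ)/def2-SVP. For the two bonds to H1, H1-C1 has made 69% of its change in bond order at the transition state, and C9-H1 has made 67% of its change in bond order. For the two bonds to H5, H5-N5 has made 42% of its change in bond order, and O7-H5 has made 41% of its change in bond order. Averaged over the set, the four forming and breaking bonds have made 55% of their change in bond order on average. I also keep a synchronicity of 0.84 at the transition state in the notes, and the path has a single stage. Where the saddle point sits on the path: the blind forecast that the transition state would be late does not hold: the transition state is central.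

Charge moves between the molecules as well: partner A has given up 0.32 e of charge at the transition state. At C9 the calculation has 0.32 e on C9 at the reactant end of the path and 0.17 e on C9 at the transition state. At C1 it has 0.02 e on C1 at the reactant end of the path and 0.16 e on C1 at the transition state.

Energies come at the end of these notes. The convention: barriers are counted from the complex of the two partners; unless something else is named they are given in electronic energy, in the gas phase, at M06-2X/def2-TZVP//B3LYP-D3(BJ)/def2-SVP. Between the two end minima I find a reaction energy in electronic energy between the minima at the two ends of the path at M06-2X/def2-TZVP//B3LYP-D3(BJ)/def2-SVP in the gas phase that comes to 17.1 kcal/mol. For the climb itself the optimised structures give a 51.4 kcal/mol barrier in electronic energy above the complex of the two partners at M06-2X/def2-TZVP//B3LYP-D3(BJ)/def2-SVP in the gas phase. As to the height of the climb, the blind forecast of 40.0 kcal/mol for the barrier in electronic energy above the complex of the two partners at M06-2X/def2-TZVP//B3LYP-D3(BJ)/def2-SVP in the gas phase came out 11.4 kcal/mol too low.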